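A: Begin with what the forecaster could see. It had the two drawn structures, the list of bonds that change, the method and the medium. It had no energy, no length and no bond order from the calculation.

B: And the structures themselves?

A: The reactant is `C[C@H:9]1OC[C@H:8]1[OH:3]`, a ring of four atoms made of one oxygen and three carbons. C9 bears a methyl group. Its ring neighbour C8 bears the hydroxyl group, O3 with H3. The product is `C[CH2:9]OC[CH:8]=[O:3]`, an open chain with an aldehyde at one end and an ethyl ether at the other.

B: Which bonds have to change?

A: H3 leaves the oxygen, so O3-H3 breaks. The hydrogen lands on carbon, so C9-H3 forms. The ring bond C9-C8 breaks, and C8-O3 rises to a double bond. The ring oxygen keeps both of its bonds.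

B: At the saddle point, then, the reacting atoms O3, H3, C9 and C8 form a ring of four atoms. How did the forecaster reason about the cost?

A: The forecaster reasoned that a hydrogen passing through so tight a ring would be costly, supposing mistakenly that it would have to bridge two atoms that are already bonded to each other, when O3 and C9 are in fact linked only through C8. It reasoned that the opening of the small ring and the new carbonyl group should give some of that cost back. The forecaster thought that the methyl group would make C9 a somewhat better place for the hydrogen to land. It expected a barrier somewhat below that of other unassisted migrations of this kind.

B: And the geometry?

A: The forecaster argued that an energy-releasing step with a demanding hydrogen transfer should have its transition state near the middle of the path. It expected the ring bond to be stretched clearly beyond a single bond, and it expected the new bond to hydrogen to be still long.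

B: Then to the optimised structures. Where does the ring bond start, and where does it stand at the top?

A: The calculation has C9-C8 measuring 1.56 Å at the reactant end of the path, and the saddle point shows C9-C8 measuring 1.93 Å at the transition state. On this carbon-carbon distance, the forecast of 2.05 Å for C9-C8 was 0.12 Å too long, which counts as a hit.

B: What about the hydrogen?

A: Its old bond begins with O3-H3 measuring 0.97 Å at the reactant end of the path. At the top one finds O3-H3 measuring 1.33 Å at the transition state and C9-H3 measuring 1.54 Å. The forecast of 1.45 Å for C9-H3 was 0.09 Å too short, which counts as a hit.

B: What moves in the imaginary mode?

A: The saddle point has a single imaginary frequency of 2034i cm-1. Within it, of the stretching of the three forming and breaking bonds in the imaginary mode, C9-H3 makes up 56%, and of the stretching of the three forming and breaking bonds in the imaginary mode, O3-H3 makes up 43%.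

B: Lengths are one gauge of progress. Is there another?

A: Bond orders. For what comes next, the bond orders are of Wiberg's kind, in the IAO basis and the charges are IAO charges, at B3LYP-D3(BJ)/def2-SVP. By that gauge O3-H3 stands at 71% of its change in bond order at the transition state, C9-C8 stands at 53% of its change in bond order and C9-H3 stands at 19% of its change in bond order.

B: And their mean?

A: Across these bonds, the three forming and breaking bonds have made 48% of their change in bond order on average. As to the place of the saddle point on the path, the blind forecast that the transition state would be central holds: this is a central transition state.

B: That leaves the energies. What is the convention?

A: From here on, what follows is electronic energy at ωB97M-V/def2-TZVP on geometries from B3LYP-D3(BJ)/def2-SVP in the gas phase wherever nothing else is named, with each barrier counted from the minimum at the reactant end of the path. Between the two ends the computation yields a -6.0 kcal/mol reaction energy in electronic energy between the minima at the two ends of the path at ωB97M-V/def2-TZVP//B3LYP-D3(BJ)/def2-SVP in the gas phase.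

B: How high is the climb?

A: The step has a barrier of 82.2 kcal/mol in electronic energy above the minimum at the reactant end of the path at ωB97M-V/def2-TZVP//B3LYP-D3(BJ)/def2-SVP in the gas phase. Against that number, the blind forecast of 52.0 kcal/mol for the barrier in electronic energy above the minimum at the reactant end of the path at ωB97M-V/def2-TZVP//B3LYP-D3(BJ)/def2-SVP in the gas phase was 30.2 kcal/mol too low.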